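`CC(=O)[c:3]1nc[cH:5][n:6][n:1]1.CCOC(=O)C[C:9]#[CH:8]`

I have to make C3-C9 and C5-C8 and break C3-N1 and N6-C5 in this step: `CC(=O)[c:3]1nc[cH:5][n:6][n:1]1.CCOC(=O)C[C:9]#[CH:8]>>CCOC(=O)C[c:9]1[c:3](C(C)=O)nc[cH:5][cH:8]1.[N:6]#[N:1]`. Two bonds form and two break.

I start with the left side. The six-membered ring of `CC(=O)[c:3]1nc[cH:5][n:6][n:1]1` holds three nitrogen atoms. N1 is bonded to N6. C3 is bonded to N1 and carries the acetyl group. C5 is bonded to N6 and carries a hydrogen. The alkyne `[CH:8]#[C:9]CC(=O)OCC` has a terminal carbon, C8, with one hydrogen. Its other alkyne carbon, C9, carries the methylene group of the ester side chain. So C3 pairs with C9, and C5 pairs with C8.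

Now the right side. The new six-membered ring of `CCOC(=O)C[c:9]1[cH:8][cH:5]cn[c:3]1C(C)=O` holds one nitrogen atom. The ester side chain stays on C9, and the acetyl group stays on C3. N1 and N6 leave as `N#N`.

I have questions. What kind of step is this? Does the path stop anywhere on the way? How high is the barrier? From where do I count it? What happens to the number when I change the method?

As drawn, from left to right, this step is a Diels-Alder reaction of a triazine or pyridazine with an alkyne in which dinitrogen leaves in the same kinetic step. From the saddle point the path followed at this level leads down to the aromatic ring and dinitrogen and passes the bicyclic adduct's geometry without stopping at a minimum.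

That gives me one saddle point to deal with, and I need a height for it. The setting, unless another is named: electronic energy, ωB97M-V/def2-TZVP//B3LYP-D3(BJ)/def2-SVP, the gas phase, with a barrier measured from the separated molecules. The saddle point carries a 19.3 kcal/mol barrier above the separated molecules, in electronic energy at ωB97M-V/def2-TZVP//B3LYP-D3(BJ)/def2-SVP in the gas phase.

Next, the zero. The two partners also form a complex at the reactant end of the path. That minimum is a starting point of its own. The same saddle point carries a 27.8 kcal/mol barrier above the complex of the two partners, in electronic energy at ωB97M-V/def2-TZVP//B3LYP-D3(BJ)/def2-SVP in the gas phase. How far apart do the two zeros lie with the method that built the geometries? Counted from the complex of the two partners the barrier in electronic energy at B3LYP-D3(BJ)/def2-SVP in the gas phase is 12.6 kcal/mol higher than counted from the separated molecules. One caution: in a basis of this size each partner borrows the other's basis functions once the two are close, which lowers the complex and the transition state by a few kcal/mol against the separated molecules (basis-set superposition).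

Now I hold the structures fixed and change only the method. With the saddle point and the minima on both sides kept as optimised at B3LYP-D3(BJ)/def2-SVP, the barrier in electronic energy above the separated molecules in the gas phase comes to 13.4 kcal/mol at B3LYP-D3(BJ)/def2-SVP, 17.5 kcal/mol at M06-2X/6-311+G(d,p), 15.5 kcal/mol at M06-2X/6-31G(d), 10.9 kcal/mol at PBE0-D3(BJ)/def2-SVP and 19.3 kcal/mol at ωB97M-V/def2-TZVP.

I set each one against the geometry's own method. From B3LYP-D3(BJ)/def2-SVP to M06-2X/6-311+G(d,p)//B3LYP-D3(BJ)/def2-SVP the barrier, counted from the separated molecules, rises by 4.1 kcal/mol; both barriers are in electronic energy in the gas phase. Next, from B3LYP-D3(BJ)/def2-SVP to M06-2X/6-31G(d)//B3LYP-D3(BJ)/def2-SVP the barrier, counted from the separated molecules, rises by 2.1 kcal/mol; both barriers are in electronic energy in the gas phase. Then, from B3LYP-D3(BJ)/def2-SVP to PBE0-D3(BJ)/def2-SVP//B3LYP-D3(BJ)/def2-SVP the barrier, counted from the separated molecules, falls by 2.5 kcal/mol; both barriers are in electronic energy in the gas phase.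

Where does the step lead? The path ends with a reaction energy that comes to -101.5 kcal/mol between the minima at the two ends of the path, in electronic energy at ωB97M-V/def2-TZVP//B3LYP-D3(BJ)/def2-SVP in the gas phase. I note a reaction energy that comes to -97.7 kcal/mol between the minima at the two ends of the path, in electronic energy at B3LYP-D3(BJ)/def2-SVP in the gas phase.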